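Student: What does the barrier of this step come to in each of the two kinds of calculation, where does that put it among the steps of its class, and what do I allow for on a next step?

Tutor: Start with the drawing and with what sits on the reacting atoms: `[H]/N=C(\C)[N@H+:9]([O-:5])[CH:2]=C>>[H]/N=C(\C)[NH:9][O:5][CH:2]=C`. In this step a carbon-oxygen bond forms and a carbon-nitrogen bond breaks; the steps of its class, steps that start from one molecule, taken from a public data set and computed anew, all share this pattern of bonds between the same elements. Membership goes by the changing bonds and by which of them share an atom, not by what else the molecule bears; the largest member has 10 non-hydrogen atoms.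

The reactant is an open chain with N9 at its centre. N9 carries a formal positive charge and is bonded to a hydrogen, to O5, to C2, and to a carbon that carries a methyl group and a double bond to a nitrogen bearing one hydrogen. O5 is bonded to N9 alone and carries a formal negative charge, and the two charges cancel, leaving the molecule neutral overall. C2 bears one hydrogen and a double bond to a terminal methylene carbon, which makes it the inner carbon of a vinyl group.

In the step, N9-C2 breaks and C2-O5 forms, and the vinyl group passes from N9 to O5. The new link in the product, `[H]/N=C(\C)[NH:9][O:5][CH:2]=C`, is C2-O5: O5 now bears C2 and N9, C2 bears O5 as its single-bonded neighbour, and N9 and O5 are both formally uncharged.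

The geometries come from B3LYP-D3(BJ)/def2-SVP; the barriers, electronic energies in the gas phase, count from the minimum at the reactant end of the path. This step's barrier is 30.8 kcal/mol at B3LYP-D3(BJ)/def2-SVP and 33.6 kcal/mol at ωB97M-V/def2-TZVP: it moves by +2.8 kcal/mol. The 145 steps of its class computed alike show +0.6 kcal/mol in the median for that change, eight of ten between -2.4 kcal/mol and +2.8 kcal/mol: this step lies at the upper edge of that span. A median move of +0.6 kcal/mol is less than the scatter around it: the allowance counts for more than the median; for a next step of this class computed alike, add the class's median to its barrier at B3LYP-D3(BJ)/def2-SVP and allow 3.0 kcal/mol either way for the barrier at ωB97M-V/def2-TZVP: of the steps counted, eight of ten or more bear that out. Left as it stands, this step's 30.8 kcal/mol at B3LYP-D3(BJ)/def2-SVP lies 2.8 kcal/mol from its barrier at ωB97M-V/def2-TZVP; the class's median added gives a sum of 31.4 kcal/mol, 2.2 kcal/mol away: within the allowance. This step belongs to the 145 steps counted.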